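Exam question: how does the reaction `COC(=O)[c:4]1[n:5][n:2][n:9](C(F)(F)F)[n:6]1>>COC(=O)[C:4]#[N+:6][N-:9]C(F)(F)F.[N:5]#[N:2]` run from its reactant end to its product end, and how high is its barrier?

The ester group sits on C4, which has N5 and N6 as its neighbours in the ring. The trifluoromethyl group sits on N9, which has N2 and N6 as its neighbours. The ring has five atoms, in the order C4, N5, N2, N9 and N6. Two bonds break, C4-N5 and N9-N2. N2 and N5 are joined to each other and leave as dinitrogen. The other fragment keeps C4, N6 and N9 as a chain, drawn with a triple bond between C4 and N6, a positive charge on N6 and a negative charge on N9. As drawn, from left to right, this step is a loss of dinitrogen from a 2,5-disubstituted tetrazole to a nitrile imine.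

The forecaster reasoned that the stability of the ring would have to be paid for at the transition state, and that the dipole formed would be a high-energy species. The forecaster judged the height of the barrier from these two costs. The forecaster thought that N9-N2 would be the weaker of the two ring bonds, and that the trifluoromethyl group would weaken it further. N9-N2 should therefore stretch earlier, and C4-N5 should follow as C4 built its triple bond to N6. The forecaster judged the step to be roughly thermoneutral to mildly endothermic, so the transition state should lie around the middle of the path. Both bonds were expected to break in a single motion, so the path should run in one stage with no intermediate.

Now the path itself, from the reactant end. Unless something else is named, an energy here is an electronic energy at B3LYP-D3(BJ)/def2-SVP in the gas phase, and a barrier is counted from the minimum at the reactant end of the path. By bond order is meant the Wiberg bond order in the IAO basis. The bonds to watch are C4-N5 and N9-N2: 25% into the stretch of the path in which the bonds change, the electronic energy at B3LYP-D3(BJ)/def2-SVP in the gas phase stands at 19.4 kcal/mol above the minimum at the reactant end of the path; C4-N5 is 1.39 Å long (bond order 1.12), N9-N2 is 1.89 Å long (0.60).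

How high is the barrier? The calculation gives a 34.7 kcal/mol barrier in electronic energy above the minimum at the reactant end of the path at ωB97M-V/def2-TZVP//B3LYP-D3(BJ)/def2-SVP in the gas phase. Next to it stands a 28.3 kcal/mol barrier in electronic energy above the minimum at the reactant end of the path at B3LYP-D3(BJ)/def2-SVP in the gas phase. The blind forecast of 36.0 kcal/mol for the barrier in electronic energy above the minimum at the reactant end of the path at B3LYP-D3(BJ)/def2-SVP in the gas phase lies 7.7 kcal/mol over the calculated value.

Where does the transition state lie on the way? The transition state comes at 73% of the stretch of the path in which the bonds change. Turning to C4-N5 and N9-N2 once more, 73% into the stretch of the path in which the bonds change, the electronic energy at B3LYP-D3(BJ)/def2-SVP in the gas phase stands at 28.3 kcal/mol above the minimum at the reactant end of the path; C4-N5 is 1.75 Å long (bond order 0.52), N9-N2 is 2.39 Å long (0.19). At 73% of that stretch the path is not yet at its end: the energy there lies 21.6 kcal/mol above the minimum at the product end of the path. The step carries a 6.7 kcal/mol reaction energy in electronic energy between the minima at the two ends of the path at B3LYP-D3(BJ)/def2-SVP in the gas phase. The blind forecast that the transition state would be central does not hold: the two breaking bonds have made 73% of their change in bond order at the transition state, on average: by that measure (under 40% early, over 60% late) it is late; where it lies on the way, in per cent of the stretch, is another measure.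

Do C4-N5 and N9-N2 change together or one after the other? N9-N2 is half changed at 24% of the stretch of the path in which the bonds change, and C4-N5 is half changed at 69% of that stretch. On the sequence, the blind forecast that N9-N2 would change before C4-N5 along the path holds: along the path C4-N5 lags behind N9-N2. As to the shape of the path, the forecast that the path would run in one stage does not hold: the path runs in two stages through a single transition state, with no minimum between them.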